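In `Cl/[CH:1]=[CH:7]/[CH:3]=[CH2:4].Fc1cccc(C[CH:8]=[O:9])c1>>Fc1cccc(C[C@H:8]2[C@@H:1](Cl)[CH:7]=[CH:3][CH2:4][O:9]2)c1`, chlorine sits on C1, one end of the diene `[CH2:4]=[CH:3]/[CH:7]=[CH:1]/Cl`, and C4, the other end, is unsubstituted. The aldehyde `[O:9]=[CH:8]Cc1cccc(F)c1` brings its carbonyl carbon C8 and carbonyl oxygen O9. C8 carries a hydrogen and a methylene carbon, and that methylene carries the 3-fluorophenyl ring. Two bonds form, C1-C8 and C4-O9, and a six-membered ring closes that holds C1, C7, C3, C4, O9 and C8. In `Cl/[CH:1]=[CH:7]/[CH:3]=[CH2:4].CN(C)C(=O)C[CH:8]=[O:9]>>CN(C)C(=O)C[C@H:8]1[C@@H:1](Cl)[CH:7]=[CH:3][CH2:4][O:9]1` the diene and the reacting atoms stay as they were, and the aldehyde `CN(C)C(=O)C[CH:8]=[O:9]` bears a dimethylcarbamoyl group on that methylene in place of the ring. The one change stands on a carbon bonded to C8, and that carbon gains no bond in the reaction.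

From the structures the forecaster reasoned that the carbonyl of the dimethylamide group would pull electron density from C8 through the methylene. The forecaster expected that pull to make C8 more receptive to the diene terminus. The forecaster judged the 3-fluorophenyl group to be only weakly withdrawing at this position. The forecaster thought the aryl ring might pick up some dispersion contact with the diene, but that this contact would count for less than the amide's pull. The forecaster concluded that the dimethylcarbamoyl member would have the lower barrier and that the insulating methylene would limit the gap.

Unless the sentence names something else, read every energy as electronic energy at ωB97M-V/def2-TZVP on geometries from B3LYP-D3(BJ)/def2-SVP in the gas phase and every barrier as measured from the separated molecules. On the order of the two members: the blind forecast that the dimethylcarbamoyl member would have the lower barrier does not hold: the barrier in electronic energy above the separated molecules at ωB97M-V/def2-TZVP//B3LYP-D3(BJ)/def2-SVP in the gas phase for the 3-fluorophenyl member, 23.5 kcal/mol, is lower than that for the dimethylcarbamoyl member, 25.4 kcal/mol. Turning to the size of the gap, the blind forecast of 1.5 kcal/mol for the gap by which the dimethylcarbamoyl member would lie below the other, both barriers taken in electronic energy above the separated molecules at ωB97M-V/def2-TZVP//B3LYP-D3(BJ)/def2-SVP in the gas phase, came out 3.4 kcal/mol too large. In the calculation, the barrier in electronic energy above the separated molecules at ωB97M-V/def2-TZVP//B3LYP-D3(BJ)/def2-SVP in the gas phase of the 3-fluorophenyl member lies 1.9 kcal/mol below that of the dimethylcarbamoyl member.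

Each transition state is endo, with the reacting atoms in a ring of six atoms. The question goes to C1-C8, the new bond at the carbon next to the substituted methylene, then to C4-O9, the new bond at the oxygen, and then to the charges on C1, C4, C8 and O9. The charges are IAO charges and the bond orders are of Wiberg's kind, in the IAO basis, at B3LYP-D3(BJ)/def2-SVP. The two members are about the same in the share of its change in bond order that C1-C8 has made, the share of its change in bond order that C4-O9 has made, the charge on C1, the charge on C4, the charge on C8 and the charge on O9, all at the transition state. On the position along the path, the transition state is central in both members.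

The step ends in the products `Fc1cccc(C[C@@H:8]2[O:9][CH2:4][CH:3]=[CH:7][C@@H:1]2Cl)c1` and `CN(C)C(=O)C[C@@H:8]1[O:9][CH2:4][CH:3]=[CH:7][C@@H:1]1Cl`, with chlorine still on C1 and a double bond between C7 and C3. For these two ends of the path, the reaction energy in electronic energy between the separate, relaxed molecules of the two sides at ωB97M-V/def2-TZVP//B3LYP-D3(BJ)/def2-SVP in the gas phase for the dimethylcarbamoyl member, -30.5 kcal/mol, is lower than that for the 3-fluorophenyl member, -29.2 kcal/mol. A second pair of barriers comes from the level of the geometries, where the barrier in electronic energy above the separated molecules at B3LYP-D3(BJ)/def2-SVP in the gas phase for the dimethylcarbamoyl member, 19.4 kcal/mol, is higher than that for the 3-fluorophenyl member, 16.0 kcal/mol.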